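`C[C@@H:8]1[CH:7]=[C:4](C(=O)C(F)(F)F)[CH2:9][N:6]=[N:2]1>>C/[CH:8]=[CH:7]\[C:4](C(=O)C(F)(F)F)=[CH2:9].[N:6]#[N:2]`

`C[C@H:8]1[CH:7]=[C:4](c2cc(F)cc(F)c2)[CH2:9][N:6]=[N:2]1>>C/[CH:8]=[CH:7]\[C:4](c1cc(F)cc(F)c1)=[CH2:9].[N:6]#[N:2]`

One class holds both reactions shown: taken from left to right as drawn, either one is a retro-Diels-Alder loss of dinitrogen from a 3,6-dihydropyridazine to a diene.

The trifluoroacetyl member and the 3,5-difluorophenyl member share one ring skeleton and one set of bond changes. The left-hand side of each is a single molecule with a six-membered ring. Its atoms, in sequence, are C8, C7, C4, C9, N6 and N2; C8 carries a methyl group, C9 is a methylene carbon, and the ring holds two double bonds, C7-C4 and N6-N2. The right-hand side of each holds two molecules: an open-chain diene built on C8, C7, C4 and C9, and dinitrogen, made up of N6 and N2. No ring of those atoms remains there. C8-N2 breaks, and C9-N6 breaks. C8-C7 rises to a double bond, and C4-C9 rises to a double bond. C7-C4 drops to a single bond, and N6-N2 rises to a triple bond. The one group that is changed stands on C4: a trifluoroacetyl group, bound through its carbonyl carbon, in the trifluoroacetyl member, and a 3,5-difluorophenyl group, bound through a ring carbon, in the 3,5-difluorophenyl member. On the left-hand side C4 is a ring atom at one end of the C7-C4 double bond. On the right-hand side C4 is the diene carbon between C7 and C9. C4 is thus an atom whose bonds change, though it is the end of neither bond that breaks, and it stands next to C9, which is an end of C9-N6.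

Right-hand side less left-hand side, taken between the separate, relaxed molecules of the two sides: that is either member's reaction energy; the structures of reactants and products were optimised once, in the gas phase, and both media use them; reaction energies are ranked with their signs, the more negative being the lower, and not ranked at 1.0 kcal/mol or less apart; neither the kind of energy nor the level changes: each number is an electronic reaction energy at B3LYP-D3(BJ)/def2-SVP.

Taken in the gas phase, the reaction energy is -26.9 kcal/mol in the trifluoroacetyl member's case and -28.3 kcal/mol in the 3,5-difluorophenyl member's: a difference of 1.4 kcal/mol, and the 3,5-difluorophenyl member lies lower.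

For the reaction energy in a conductor-like polarizable continuum model of toluene the calculation returns -25.0 kcal/mol for the trifluoroacetyl member and -26.2 kcal/mol for the 3,5-difluorophenyl member; the 3,5-difluorophenyl member's reaction energy is the lower of the two, by 1.2 kcal/mol.

Run the 3,5-difluorophenyl member's reaction forwards and the trifluoroacetyl member's backwards, on paper: the energy of that exchange is the 3,5-difluorophenyl member's reaction energy less the trifluoroacetyl member's.

The shifts from the gas phase to the conductor-like model of toluene are +1.9 kcal/mol (the trifluoroacetyl member) and +2.1 kcal/mol (the 3,5-difluorophenyl member); with its sign, the difference is -1.4 kcal/mol before and -1.2 kcal/mol after the change, 0.2 kcal/mol apart.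

Within the class (315 counted pairs from 253 reactions), the median sizes are 1.7 kcal/mol for the shift of a reaction energy and 0.2 kcal/mol for the change of a difference; in eight pairs out of ten the change stays at 0.4 kcal/mol or less; ranking is possible in the gas phase for 240 pairs: in the conductor-like model of toluene the ranking comes out the same in 233, opposite in none, too close to call in 7; this pair is part of that count.

On a further pair from this class, carry the difference in the gas phase over unchanged; eight times out of ten the difference in the conductor-like model of toluene lies within 0.4 kcal/mol of that; the lower member stays the lower in 233 of 240 pairs that can be ranked; for a single reaction energy the median shift is 1.7 kcal/mol, two times the difference's 0.2 kcal/mol or more; agreement between the two settings is counted; the accuracy of the continuum model is a separate matter.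

In this pair the difference changes by 0.2 kcal/mol, within the rule's 0.4 kcal/mol; the ranking is the same both times: the 3,5-difluorophenyl member lies lower in the gas phase and in the conductor-like model of toluene.

How often such an estimate holds was counted on some computed cases of the class; for further cases it may hold less often.

The gas-phase reaction energies are better taken from ωB97M-V/def2-TZVP, which on the same geometries gives -33.1 kcal/mol for the trifluoroacetyl member and -33.4 kcal/mol for the 3,5-difluorophenyl member. By those values the two reaction energies are too close to rank. In toluene, by the same solvent shifts as above, they become -31.2 kcal/mol for the trifluoroacetyl member and -31.3 kcal/mol for the 3,5-difluorophenyl member, so there the two reaction energies are too close to rank.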